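`CS(=O)(=O)[N:8]=[N+:9]=[N-:7].FC(F)[C:6]#[CH:1]`

What does exchanging the difluoromethyl group on C6 for a 3-furyl ring do to the barrier of this azide-alkyne cycloaddition, and what differs at the transition state?

The reaction as drawn is `CS(=O)(=O)[N:8]=[N+:9]=[N-:7].FC(F)[C:6]#[CH:1]>>CS(=O)(=O)[n:8]1[n:9][n:7][cH:1][c:6]1C(F)F`, and the alkyne of the second member is `[CH:1]#[C:6]c1ccoc1`. In the azide `CS(=O)(=O)[N:8]=[N+:9]=[N-:7]`, N8 bears the methylsulfonyl group, N9 is the central nitrogen and N7 is the terminal one. In each alkyne, C1 bears a hydrogen and C6 bears the group that varies. The varied group thus sits directly on an atom that gains a bond, and everything else is the same in both reactions. Two bonds form, N8-C6 and N7-C1. The product `CS(=O)(=O)n1nncc1C(F)F` holds a five-membered ring.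

The forecaster judged the sulfonyl azide an electron-poor dipole with N7 as its electrophilic end. It reasoned that the filled pi orbital of the alkyne would donate into the empty orbital of the azide. It expected the 3-furyl ring to push electrons into the triple bond and raise its pi level. The ring should also spread the charge building at C6 into its own pi system. The difluoromethyl group should pull electrons away and make the alkyne a poorer donor. The forecaster concluded that the 3-furyl member would have the lower barrier, and it also guessed the size of the gap.

The level is ωB97M-V/def2-TZVP//B3LYP-D3(BJ)/def2-SVP in the gas phase, the energies are given in electronic energy and a barrier is counted from the separated molecules, unless something else is named. The blind forecast that the 3-furyl member would have the lower barrier does not hold: the barrier in electronic energy above the separated molecules at ωB97M-V/def2-TZVP//B3LYP-D3(BJ)/def2-SVP in the gas phase for the difluoromethyl member, 17.5 kcal/mol, is lower than that for the 3-furyl member, 20.8 kcal/mol. Between the two members, the barrier in electronic energy above the separated molecules at ωB97M-V/def2-TZVP//B3LYP-D3(BJ)/def2-SVP in the gas phase of the 3-furyl member lies 3.3 kcal/mol above that of the difluoromethyl member. On the size of that separation, the blind forecast of 2.5 kcal/mol for the gap by which the 3-furyl member would lie below the other, both barriers taken in electronic energy above the separated molecules at ωB97M-V/def2-TZVP//B3LYP-D3(BJ)/def2-SVP in the gas phase, came out 5.8 kcal/mol too large. The barriers also stand at a second level: the barrier in electronic energy above the separated molecules at B3LYP-D3(BJ)/def2-SVP in the gas phase for the 3-furyl member, 13.0 kcal/mol, is higher than that for the difluoromethyl member, 9.6 kcal/mol.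

Now to the transition state of each member. The bond orders are of Wiberg's kind, in the IAO basis, at B3LYP-D3(BJ)/def2-SVP. The transition state is early in both members. The group sits on C6. The next bond to ask about is N8-C6. N8-C6 at the transition state of the difluoromethyl member, 2.17 Å, is shorter than that bond at the transition state of the 3-furyl member, 2.32 Å. The other new bond, N7-C1, closes at the alkyne carbon that bears the hydrogen. N7-C1 at the transition state of the difluoromethyl member, 2.15 Å, is longer than that bond at the transition state of the 3-furyl member, 2.04 Å.

Each member can then be read on its own. Within the difluoromethyl member, N8-C6 at the transition state of the difluoromethyl member, 2.17 Å, and N7-C1, 2.15 Å, are about the same, and at the transition state of the difluoromethyl member, N7-C1 and N8-C6 are about equally far along. Within the 3-furyl member, N8-C6 at the transition state of the 3-furyl member, 2.32 Å, is longer than N7-C1, 2.04 Å. The two members are about the same in the share of its change in bond order that N8-C6 has made and the share of its change in bond order that N7-C1 has made, all at the transition state. The step ends in the ring product, and there the reaction energy in electronic energy between the separate, relaxed molecules of the two sides at ωB97M-V/def2-TZVP//B3LYP-D3(BJ)/def2-SVP in the gas phase for the difluoromethyl member, -67.4 kcal/mol, is lower than that for the 3-furyl member, -64.0 kcal/mol.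

Which distance at the transition state goes with the barrier in this pair?

In this pair the lower barrier in electronic energy above the separated molecules at ωB97M-V/def2-TZVP//B3LYP-D3(BJ)/def2-SVP in the gas phase goes with the shorter N8-C6 distance at the transition state.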